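The bonds to be made and broken are read from the reaction as drawn, `CC(=O)[N:8]=[S@@:3](c1ccccc1)[CH2:6][C:4]([N+](=O)[O-])=[CH2:9]>>CC(=O)[N:8]([CH2:9][C:4]([N+](=O)[O-])=[CH2:6])[S:3]c1ccccc1`: C9-N8 forms and C6-S3 breaks. The step drawn here, read from left to right, is a [2,3] rearrangement of an allyl sulfilimine to an N-allyl sulfenamide. The reactant `[CH2:9]=[C:4]([CH2:6][S@@:3](=[N:8]C(C)=O)c1ccccc1)[N+](=O)[O-]` is built around the sulfur atom S3, which carries three groups: a phenyl ring, the methylene carbon C6, and N8, to which it is drawn with a double bond. S3 is drawn as a stereocentre. N8 carries an acetyl group, bound through its carbonyl carbon. C6 is joined to C4, and C4 bears a nitro group and a double bond to the terminal methylene carbon C9. The reacting atoms form an open chain running N8, S3, C6, C4, C9, and its two ends are the atoms that become bonded. Cleavage of C6-S3 detaches the allyl unit from sulfur, and the new C9-N8 bond attaches that unit to nitrogen through its other end. C9-C4 drops to a single bond, and C4-C6 rises to a double bond. The link between sulfur and nitrogen, drawn double in the reactant, is drawn single in the product `[CH2:6]=[C:4]([CH2:9][N:8]([S:3]c1ccccc1)C(C)=O)[N+](=O)[O-]`. In the product N8 bears three groups: the acetyl group, S3 and the methylene carbon C9. S3 bears two, N8 and the phenyl ring, and C6 has become the terminal methylene carbon of the alkene. Electronic energies in the gas phase, barriers from the reactant at its lowest located minimum; both levels on geometries from B3LYP-D3(BJ)/def2-SVP. Between M06-2X/def2-TZVP and ωB97M-V/def2-TZVP this step's barrier moves by +1.0 kcal/mol: from 16.8 kcal/mol to 17.8 kcal/mol. In its class 70 steps are computed alike, median move +1.3 kcal/mol; between +0.8 kcal/mol and +1.7 kcal/mol fall eight of ten moves: this step lies inside that span. What carries over to a next step computed alike is the barrier at M06-2X/def2-TZVP plus the class's median, with an allowance of 0.5 kcal/mol, as an estimate of the barrier at ωB97M-V/def2-TZVP: in eight of ten cases or more a counted step stayed within the allowance. This step's own barriers, 16.8 kcal/mol at M06-2X/def2-TZVP and 17.8 kcal/mol at ωB97M-V/def2-TZVP, differ by 1.0 kcal/mol; once the median is added the distance is 0.3 kcal/mol (the sum: 18.1 kcal/mol): within the allowance. The 70 steps counted include this step.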